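The forecaster could see the two drawn structures, `C1CO[CH:9]=[N:1]C1` and `C1C[O+]=[C-:9][NH:1]C1`, and the list of bonds that change. It could see no energy, no length and no geometry of the saddle point.

What do the structures say on their own? The reactant is a six-membered ring in which C9 carries H9 and is drawn with a double bond to N1. An oxygen atom of the ring stands on the other side of C9. In the step, C9-H9 breaks and N1-H9 forms. In the product C9 holds no hydrogen and is drawn with a negative formal charge, next to an oxygen with a positive one. C9, N1 and H9 are the reacting atoms, so the transition state contains a ring of three atoms.

How high should the barrier be? The forecaster reasoned that the hydrogen would pass through a place where it is poorly bound to both centres. It expected the carbon-nitrogen pi system to be disturbed there. It also expected the product to lie high above the reactant, and it thought that this cost would add to the intrinsic cost of the shift.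

Where should the saddle point lie? The forecaster reasoned that so costly a step should have its transition state on the product side. It expected the carbon-hydrogen bond to be stretched beyond its normal value, and it expected the nitrogen-hydrogen bond to be fairly short already. The two lengths should then come out close to each other.

What geometry does the calculation give? At the start it has C9-H9 at 1.10 Å at the reactant end of the path, and at the far end N1-H9 at 1.01 Å at the product end of the path. The saddle point shows lengths of 1.26 Å for N1-H9 and 1.29 Å for C9-H9 at the transition state. According to the calculation, the path has a single stage.

How far have the bonds changed there? In what comes next, charges are IAO charges and bond orders are Wiberg bond orders in the IAO basis, at B3LYP-D3(BJ)/def2-SVP. By this count, C9-H9 stands at 49% of its change in bond order at the transition state, and N1-H9 stands at 44% of its change in bond order. For the pair, the two forming and breaking bonds have made 46% of their change in bond order on average. The calculation also gives C9-N1 with a bond order of 1.65.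

How high is the climb? For the convention, energies are given in electronic energy at ωB97M-V/def2-TZVP//B3LYP-D3(BJ)/def2-SVP in the gas phase, unless something else is named, and a barrier is counted from the minimum at the reactant end of the path. The calculation gives a 74.0 kcal/mol barrier in electronic energy above the minimum at the reactant end of the path at ωB97M-V/def2-TZVP//B3LYP-D3(BJ)/def2-SVP in the gas phase. For the whole step it gives a reaction energy of 28.1 kcal/mol in electronic energy between the minima at the two ends of the path at ωB97M-V/def2-TZVP//B3LYP-D3(BJ)/def2-SVP in the gas phase.

Now the guesses, one at a time. On the new bond to nitrogen, the blind forecast of 1.30 Å for N1-H9 at the transition state came out 0.04 Å too long, which counts as a hit. On the bond that is given up, the forecast of 1.36 Å for C9-H9 came out 0.07 Å too long, which counts as a hit. On the place of the saddle point, the blind forecast that the transition state would be late does not hold: the saddle point is central. On the energy, the blind forecast of 80.0 kcal/mol for the barrier in electronic energy above the minimum at the reactant end of the path at ωB97M-V/def2-TZVP//B3LYP-D3(BJ)/def2-SVP in the gas phase came out 6.0 kcal/mol too high.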